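On seeing the two structures, the forecaster thought of a cycloaddition in which a three-atom unit adds across a triple bond. The drawn structures say this much without any calculation: `C/[N+:5]([CH2-:9])=[CH:2]/c1ccccc1.FC(F)(F)[C:4]#[CH:7]>>C[N:5]1[CH2:9][C:4](C(F)(F)F)=[CH:7][C@@H:2]1c1ccccc1`. C2, N5 and C9 form a chain with a formal positive charge on N5 and a formal negative charge on C9; C2 bears the phenyl group, C9 is a plain methylene end, and N5 carries a methyl group. In the other molecule C4 bears the trifluoromethyl group and C7 a hydrogen. C2-C7 forms and C9-C4 forms, and the product holds a ring of five atoms.

The forecaster reasoned that the ylide has no stabilising acceptor group at either end, so that its filled frontier orbital should lie high. It reasoned that the trifluoromethyl group should bring the empty orbital of the alkyne down. The forecaster concluded that the intrinsic electronic cost of the step would be small, and that the free-energy cost should come chiefly from bringing two molecules into one arrangement. On the geometry, the forecaster argued that the phenyl group on C2 should dilute the orbital density at that end, so that C9 would be the stronger nucleophilic centre. It therefore expected the bond from C9 to be the shorter of the two new bonds at the saddle point. With a low barrier and a strongly exergonic ring closure, the forecaster expected a transition state close to the separated reactants, with both new bonds still long.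

Now the calculation. For naming, partner A is `[CH2-:9]/[N+:5](C)=[CH:2]\c1ccccc1`, which bears C2, N5 and C9, and partner B is `[CH:7]#[C:4]C(F)(F)F`, which bears C4 and C7. At the saddle point the reacting atoms form a ring of five atoms, and the optimised structure has a single imaginary frequency of 204i cm-1. The geometry comes next, one bond at a time. The bond at the phenyl-bearing carbon is found as C2-C7 measuring 2.58 Å at the transition state. On this distance, the forecast of 2.42 Å for C2-C7 is 0.16 Å shorter than the calculated value. The bond at the methylene end appears as C9-C4 measuring 2.50 Å. The forecast of 2.28 Å for C9-C4 is 0.22 Å shorter than the calculated value. Set side by side, C2-C7 at the transition state, 2.58 Å, is longer than C9-C4, 2.50 Å.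

How far the electrons have moved is a separate question from the distances. For what follows, the charges are IAO charges and the bond orders are of Wiberg's kind, in the IAO basis, at B3LYP-D3(BJ)/def2-SVP. In these terms C2-C7 has made 14% of its change in bond order at the transition state, and C9-C4 has made 15% of its change in bond order. The triple bond of partner B is described by a C7-C4 bond order of 2.65. Across the two molecules, partner A has given up 0.16 e of charge at the transition state. The frontier orbitals of the separate partners can be set beside this: the gap from the HOMO of partner A to the LUMO of partner B at B3LYP-D3(BJ)/def2-SVP, 4.0 eV, is smaller than the gap from the HOMO of partner B to the LUMO of partner A at B3LYP-D3(BJ)/def2-SVP, 7.9 eV. As to where the saddle point lies along the path, the blind forecast that the transition state would be early holds: the transition state is early.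

The energies remain. A convention is needed here: unless something else is named, an energy here is a free energy (low modes after Grimme, 1 atm) at ωB97M-V/def2-TZVP on geometries from B3LYP-D3(BJ)/def2-SVP in the gas phase, and a barrier is counted from the separated molecules. The ring closure as a whole comes out with a -75.6 kcal/mol reaction energy in free energy (low modes after Grimme, 1 atm) between the separate, relaxed molecules of the two sides at ωB97M-V/def2-TZVP//B3LYP-D3(BJ)/def2-SVP in the gas phase. An analysis of the saddle point into the cost of deforming each molecule and what they recover on meeting is available in electronic energy: the 3.8 kcal/mol of electronic energy to distort partner A, the 4.8 kcal/mol of electronic energy to distort partner B and the electronic interaction energy of -15.8 kcal/mol between them add up to the barrier of -7.2 kcal/mol in electronic energy above the separated molecules at B3LYP-D3(BJ)/def2-SVP in the gas phase. For the step itself the computed result is an 8.8 kcal/mol barrier in free energy (low modes after Grimme, 1 atm) above the separated molecules at ωB97M-V/def2-TZVP//B3LYP-D3(BJ)/def2-SVP in the gas phase. Regarding the height of the step, the blind forecast of 15.0 kcal/mol for the barrier in free energy (low modes after Grimme, 1 atm) above the separated molecules at ωB97M-V/def2-TZVP//B3LYP-D3(BJ)/def2-SVP in the gas phase lies 6.2 kcal/mol over the calculated value.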